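Start with the bonds that have to be made and broken in `CC(C)C[C@@H:9]([CH:8]=[CH2:3])[O:1][C:7]#[N:4]>>CC(C)C/[CH:9]=[CH:8]\[CH2:3][N:4]=[C:7]=[O:1]`: N4-C3 forms and O1-C9 breaks. What do you find at the two ends of the reactant? At one end stands C9, a stereocentre that carries O1, an isobutyl group and the vinyl group made of C8 and C3. At the other end O1 carries C7, and C7 is the carbon of a cyano group whose nitrogen is N4.

So where does N4 end up? On C3, the terminal methylene carbon of that vinyl group. Walk with me from O1 through C7 to N4, cross the new bond to C3, go on through C8 to C9, and the bond that breaks takes you home to O1. At the saddle point these reacting atoms form a ring of six atoms.

What happens to the remaining bonds? Four of them change order. C8-C3, the double bond of the reactant, drops to a single bond. C9-C8 rises to a double bond, so the alkene now stands one position along the chain. N4-C7 drops from a triple to a double bond, and C7-O1 rises to a double bond. The product therefore carries an isocyanate group, with N4 bonded to C3.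

And what becomes of C9? In the reactant it is a stereocentre, while in the product it is an alkene carbon bearing one hydrogen and the isobutyl group, and the product has no stereocentre at all. The C9-C8 double bond is drawn with the isobutyl group and C3 on the same side. No partner enters and nothing leaves: `C=C[C@H](CC(C)C)OC#N` becomes its isomer `CC(C)C/C=C\CN=C=O` in this one step.

How high is the saddle point between these two structures?

Each number in a solvent rests on single points at the gas-phase geometries, in electronic energy at B3LYP-D3(BJ)/def2-SVP, and is set against the gas phase; the barrier is counted from the minimum at the reactant end of the path; up to 0.5 kcal/mol counts as about the same. For this step the calculation finds a barrier of 12.0 kcal/mol in the gas phase. Acetonitrile lowers the barrier by 1.6 kcal/mol in the conductor-like model and lowers it by 2.2 kcal/mol in SMD. Toluene lowers the barrier by 0.8 kcal/mol in the conductor-like model and lowers it by 1.4 kcal/mol in SMD. Of the two solvents in the conductor-like model, acetonitrile gives the lower barrier, by 0.8 kcal/mol. Charges are IAO charges. The labelled atoms are the oxygen O1, the carbon C7 and the nitrogen N4 of the cyano end and the chain carbons C3, C8 and C9; at them N4-C3 forms, O1-C9 breaks, C7-O1 and C9-C8 rise to double bonds, N4-C7 drops to a double bond and C8-C3 drops to a single bond. Signs aside, the labelled atoms bear 0.13 e more charge at the transition state than at the reactant end of the path. Take 100 steps computed alike whose labelled atoms bear over 0.10 e more charge, signs aside, at the transition state: acetonitrile in the conductor-like model lowers the barrier in 71 of them, leaves it about the same in 20 and raises it in 9; this step is among the 71 with the lower barrier; in SMD acetonitrile lowers this step's barrier.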